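A: Start with what the forecaster could see: the step as drawn, `C[C:2]1(C)[CH:1]=[CH:4][C:8](C(F)F)=[CH:9][S:5]1>>C[C:2](C)=[CH:1]/[CH:4]=[C:8](/C(F)F)[CH:9]=[S:5]`, the bonds that change, the level and the medium. It saw no computed number of any kind.
B: What is there to read off the drawing?
A: The step drawn here, read from left to right, is a six-electron ring opening of a 2H-thiopyran, in which the bond from sulfur to the saturated ring carbon breaks, to an open-chain thiocarbonyl compound with a cis middle double bond.
B: Which atoms carry the groups?
A: C2 carries two methyl groups, and C8 carries the difluoromethyl group. S5-C2 is the one bond that breaks.
B: And the rest of the ring?
A: In the open chain C2-C1, C4-C8 and S5-C9 are drawn double, while C1-C4 and C8-C9 are drawn single.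
B: What did the forecaster build on that?
A: The forecaster reasoned that the two methyl groups on C2 would stabilise the new double bond to C1. That should lower the barrier. The forecaster thought the bond from sulfur to carbon long and comparatively weak, which should favour its scission.
B: Does everything pull the same way?
A: The forecaster judged the thiocarbonyl end to be poorly stabilised. It reasoned that the open chain should therefore lie above the closed ring in free energy.
B: What should that mean for the saddle point?
A: It argued that a ring opening of that kind would have its transition state displaced toward the product. The breaking bond should then be much lengthened there.
B: And what did it commit to in the end?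
A: It guessed a value for the barrier and a value for S5-C2 at the transition state. It concluded that the transition state would be late.
B: Now the calculation. How high is the climb?
A: Terms are needed here: unless something else is named, an energy here is a free energy (harmonic, 1 atm) at ωB97M-V/def2-TZVP on geometries from B3LYP-D3(BJ)/def2-SVP in the gas phase and a barrier is counted from the minimum at the reactant end of the path. Starting from `C[C:2]1(C)[CH:1]=[CH:4][C:8](C(F)F)=[CH:9][S:5]1`, the calculation finds a barrier of 29.5 kcal/mol in free energy (harmonic, 1 atm) above the minimum at the reactant end of the path at ωB97M-V/def2-TZVP//B3LYP-D3(BJ)/def2-SVP in the gas phase. The blind forecast of 31.0 kcal/mol for the barrier in free energy (harmonic, 1 atm) above the minimum at the reactant end of the path at ωB97M-V/def2-TZVP//B3LYP-D3(BJ)/def2-SVP in the gas phase turned out 1.5 kcal/mol too high, which counts as a hit.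
B: What about the open chain itself?
A: For `C[C:2](C)=[CH:1]/[CH:4]=[C:8](\[CH:9]=[S:5])C(F)F` the calculation has a reaction energy of 21.9 kcal/mol in free energy (harmonic, 1 atm) between the minima at the two ends of the path at ωB97M-V/def2-TZVP//B3LYP-D3(BJ)/def2-SVP in the gas phase.
B: Is there a real saddle point between the two?
A: The optimised structure has a single imaginary frequency of 236i cm-1. The path runs in one stage.
B: Then the breaking bond. What length does it reach?
A: The computed path runs from S5-C2 at 1.87 Å at the reactant end of the path to S5-C2 at 2.67 Å at the transition state. The forecast of 2.38 Å for S5-C2 turned out 0.29 Å too short.
B: What of the charges at its two ends?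
A: One convention belongs here: the charges are IAO charges and the bond orders are of Wiberg's kind, in the IAO basis, at B3LYP-D3(BJ)/def2-SVP. The calculation pairs S5 with a charge of 0.18 e at the reactant end of the path with S5 with a charge of -0.05 e at the transition state. The other end of the bond pairs C2 with a charge of -0.01 e at the reactant end of the path with C2 with a charge of 0.13 e at the transition state.
B: And the bond orders around the ring?
A: S5-C2 has made 76% of its change in bond order, with S5-C2 with a bond order of 0.26. Of the bonds drawn double in the open chain, the calculation shows S5-C9 with a bond order of 1.60, C2-C1 with a bond order of 1.47 and C4-C8 with a bond order of 1.42. Of the bonds drawn double in the ring, it shows C1-C4 with a bond order of 1.36 and C8-C9 with a bond order of 1.31.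
B: Where does that place the saddle point on the path?
A: The blind forecast that the transition state would be late holds: the transition state is late.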